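`C=CC[N:8]=[N+:2]=[N-:7].COC(=O)O[CH:4]=[C:9](C)C`

Notes to self on this azide step. Bonds to make: N8-C9 and N7-C4, in `C=CC[N:8]=[N+:2]=[N-:7].COC(=O)O[CH:4]=[C:9](C)C>>C=CC[N:8]1[N:2]=[N:7][C@@H:4](OC(=O)OC)[C:9]1(C)C`. As drawn, from left to right, this step is a 1,3-dipolar cycloaddition of an azide to an alkene.

Now the drawing, atom by atom. On the left, N8 carries the three-carbon chain with the terminal double bond, N2 is the central nitrogen with the formal plus charge, and N7 is the terminal nitrogen with the formal minus charge. In the other partner, C4 carries one hydrogen and the oxygen of the methyl carbonate group, and C9 carries two methyl groups. C4 and C9 are joined by a double bond. So N8 has to reach the carbon with the two methyl groups, and N7 the carbon with the oxygen. The drawn product closes a five-membered ring of N8, N2, N7, C4 and C9, and the formal charges are gone. No bond is drawn as breaking outright. N8-N2 drops to a single bond, and C9-C4 drops to a single bond. The chain on N8 and its terminal double bond stay as drawn on both sides, and C4 is drawn as a stereocentre in the product.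

For the numbers: the setting, unless another is named: electronic energy, B3LYP-D3(BJ)/def2-SVP, the gas phase, with a barrier measured from the complex of the two partners. Bond orders are Wiberg bond orders in the IAO basis.

The atoms to watch along the path are N8, C9, N7 and C4. 1% of the way along the stretch of the path in which the bonds change, the electronic energy at B3LYP-D3(BJ)/def2-SVP in the gas phase lies 12.3 kcal/mol above the complex of the two partners; N8-C9 measures 2.52 Å (bond order 0.05), N7-C4 measures 2.56 Å (0.05).

Where does the transition state lie? The transition state lies at 41% of the stretch of the path in which the bonds change. What do N8-C9 and N7-C4 measure at that point? 41% of the way along the stretch of the path in which the bonds change, the electronic energy at B3LYP-D3(BJ)/def2-SVP in the gas phase lies 22.2 kcal/mol above the complex of the two partners; N8-C9 measures 2.18 Å (bond order 0.30), N7-C4 measures 2.11 Å (0.37).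

How high is that saddle point? The calculation gives a barrier of 22.2 kcal/mol above the complex of the two partners, in electronic energy at B3LYP-D3(BJ)/def2-SVP in the gas phase. Beside it stands a barrier of 26.6 kcal/mol above the complex of the two partners, in electronic energy at ωB97M-V/def2-TZVP//B3LYP-D3(BJ)/def2-SVP in the gas phase.

How far have the two forming bonds come at the saddle point? At the transition state the two forming bonds stand, on average, at 35% of their change in bond order; under 40% counts as early and over 60% as late, so it is early; the per cent of the stretch measures something else, the place on the way. Along the path the bonds change in one stage.

On the other side of the top, look again at N8, C9, N7 and C4. 98% of the way along the stretch of the path in which the bonds change, the electronic energy at B3LYP-D3(BJ)/def2-SVP in the gas phase lies 10.9 kcal/mol below the complex of the two partners; N8-C9 measures 1.63 Å (bond order 0.86), N7-C4 measures 1.53 Å (0.95).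

The point at 98% of that stretch is not the path's end: its energy stands 9.3 kcal/mol above the minimum at the product end of the path. The calculation finds a -20.2 kcal/mol reaction energy between the minima at the two ends of the path, in electronic energy at B3LYP-D3(BJ)/def2-SVP in the gas phase.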